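A: Look at the two bridgehead carbons of `CO[C:11]1=[CH:7][C@H:5]2[C:4](=O)[O:6][C@:10]1(C(F)(F)F)[CH:1]=[CH:3]2`. C10 carries the trifluoromethyl group and the lactone oxygen O6, and its ring neighbour C11 carries a methoxy group. C5 carries one hydrogen and the carbonyl carbon C4.
B: And the whole step as drawn?
A: The step is `CO[C:11]1=[CH:7][C@H:5]2[C:4](=O)[O:6][C@:10]1(C(F)(F)F)[CH:1]=[CH:3]2>>O=[C:4]=[O:6].CO[c:11]1[c:10](C(F)(F)F)[cH:1][cH:3][cH:5][cH:7]1`. C5-C4 and C10-O6 break, carbon dioxide leaves, and the six ring carbons that remain form a benzene ring. The step drawn here, read from left to right, is a retro-Diels-Alder loss of carbon dioxide from the bicyclic adduct of a 2-pyrone and an alkyne.
B: Which of the two bonds should stretch sooner, going by the structures?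
A: The forecaster expected C10-O6 to lengthen well ahead of C5-C4. It reasoned that a stretching C10-O6 would leave cationic character on C10. That charge should spread across the two ring double bonds, and the forecaster took the methoxy group on C11 as the main help, probably mistakenly, since a group on the middle carbon of an allyl unit cannot stabilise the charge by resonance. The forecaster thought the trifluoromethyl group would oppose this only somewhat. C5-C4 was expected to have no comparable help.
B: And the energy of the step, judged from the drawing?
A: The forecaster reasoned that the new benzene ring and the expelled carbon dioxide should make the step strongly downhill. It expected the bicyclic skeleton and that drive to hold the barrier down. The forecaster estimated a figure for that barrier. It concluded that so strong a drive should place the transition state early.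
B: How many stages should the path have?
A: A single transition state with no intermediate should give a path in one stage.
B: Time for the calculation. What are its terms?
A: Energies are given in electronic energy at B3LYP-D3(BJ)/def2-SVP in the gas phase, unless something else is named, and a barrier is counted from the minimum at the reactant end of the path. The bond orders are of Wiberg's kind, in the IAO basis.
B: Where do C5-C4 and C10-O6 stand near the start of the stretch in which they change?
A: 3% into the stretch of the path in which the bonds change, the electronic energy at B3LYP-D3(BJ)/def2-SVP in the gas phase stands at 6.2 kcal/mol above the minimum at the reactant end of the path; C5-C4 is 1.56 Å long (bond order 0.89), C10-O6 is 1.60 Å long (0.81).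
B: Where does the transition state lie?
A: The transition state lies at 36% of the stretch of the path in which the bonds change. The blind forecast that the transition state would be early holds: judged by how far the bond changes have come, the transition state is early.
B: How high is it?
A: The calculation finds a barrier of 23.0 kcal/mol in electronic energy above the minimum at the reactant end of the path at ωB97M-V/def2-TZVP//B3LYP-D3(BJ)/def2-SVP in the gas phase. Beside it stands a barrier of 17.2 kcal/mol in electronic energy above the minimum at the reactant end of the path at B3LYP-D3(BJ)/def2-SVP in the gas phase. The blind forecast of 24.0 kcal/mol for the barrier in electronic energy above the minimum at the reactant end of the path at B3LYP-D3(BJ)/def2-SVP in the gas phase lies 6.8 kcal/mol over the calculated value.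
B: How far has each of C10-O6 and C5-C4 come at the transition state?
A: At the transition state, C5-C4 is less advanced than C10-O6. C10-O6 is half changed at 36% of the stretch of the path in which the bonds change, and C5-C4 is half changed at 51% of that stretch. The blind forecast that C10-O6 would change before C5-C4 along the path has the numbers leaning in its favour: they put C10-O6 ahead, though not by enough on every measure for a firm call.
B: And the shape of the whole path?
A: The forecast that the path would run in one stage holds: the path has a single stage.
B: Where do C5-C4 and C10-O6 stand where the stretch runs out?
A: 100% into the stretch of the path in which the bonds change, the electronic energy at B3LYP-D3(BJ)/def2-SVP in the gas phase stands at 22.1 kcal/mol below the minimum at the reactant end of the path; C5-C4 is 2.40 Å long (bond order 0.07), C10-O6 is 2.32 Å long (0.02). The point at 100% of that stretch is not the path's end: its energy stands 31.8 kcal/mol above the minimum at the product end of the path. The step as a whole comes with a reaction energy in electronic energy between the minima at the two ends of the path at B3LYP-D3(BJ)/def2-SVP in the gas phase that comes to -53.9 kcal/mol.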